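`C[Si](C)(C)[C@H:4]1[C:9](=O)[CH:3]=[C:1]1CC#N>>C[Si](C)(C)/[CH:4]=[C:1](\CC#N)[CH:3]=[C:9]=O`

`COC[C:1]1=[CH:3][C:9](=O)[C@@H:4]1[Si](C)(C)C>>COC/[C:1]([CH:3]=[C:9]=O)=[CH:4]\[Si](C)(C)C`

Taken from left to right as drawn, the one reaction is an electrocyclic ring opening of a cyclobutenone to a vinylketene and so is the other.

Single change between the two structures: the cyanomethyl member carries a cyanomethyl group on C1, and the methoxymethyl member carries a methoxymethyl group there. The left-hand side of each reaction is one molecule built on a four-membered ring. Going round that ring: C1 and C3 share the ring double bond, C9 is the carbonyl carbon, and C4 holds a trimethylsilyl group and one hydrogen and is bonded to both C9 and C1. The right-hand side is again one molecule, now an open chain with no ring. C9-C4 breaks, and this opens the ring. C1-C4 rises to a double bond, C9-C3 rises to a double bond, and C3-C1 drops to a single bond. C9 ends up with two double bonds, one to C3 and one to its oxygen, and C4 is now the chain end bearing the silyl group. The changed group sits directly on C1 on both sides, so it stands on an atom whose bonds change. On the left, C1 is a ring atom; on the right, it is the branch point joining C3 and C4. In each member a methylene carbon links C1 to the rest of the group, which puts the cyano carbon or the ether oxygen two bonds from C1.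

Right-hand side less left-hand side, taken between the reactant and the product, each at its lowest located minimum: that is either member's reaction energy; the structures of reactants and products were optimised once, at B3LYP-D3(BJ)/def2-SVP, and their harmonic frequencies come from that level too; neither the level nor the medium changes: each number is a reaction energy at B3LYP-D3(BJ)/def2-SVP in the gas phase; two reaction energies within 1.0 kcal/mol of each other are too close to call; otherwise the more negative one is named as the lower; a molecule's zero-point-corrected energy takes in, beside the electronic energy, the energy that its harmonic vibrations keep at absolute zero.

The cyanomethyl member has a reaction energy of -1.6 kcal/mol in electronic energy, the methoxymethyl member one of -3.8 kcal/mol; the two differ by 2.2 kcal/mol, with the methoxymethyl member the lower.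

The reaction energies in the zero-point-corrected energy are -2.4 kcal/mol (the cyanomethyl member) and -4.7 kcal/mol (the methoxymethyl member); the methoxymethyl member's reaction energy is the lower of the two, by 2.3 kcal/mol.

Subtracting the cyanomethyl member's reaction energy from the methoxymethyl member's gives the energy of a formal exchange: the methoxymethyl member's reaction forwards, the cyanomethyl member's backwards.

The cyanomethyl member's reaction energy shifts by -0.8 kcal/mol between electronic energy and the zero-point-corrected energy; the methoxymethyl member's shifts by -0.9 kcal/mol; the difference reads -2.2 kcal/mol in electronic energy and -2.3 kcal/mol in the zero-point-corrected energy and so changes by 0.1 kcal/mol.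

Within the class (275 counted pairs from 256 reactions), 0.2 kcal/mol is the median size of a difference's change, 1.1 kcal/mol that of a reaction energy's shift; in eight pairs out of ten the change is 0.4 kcal/mol or less; a lower member is named in electronic energy in 198 pairs; in the zero-point-corrected energy that member stays lower in 193, gives way in none, and the call is too close in 5; that count includes this pair.

For a pair of the class that was not counted, no correction is applied: the difference in electronic energy is taken over in the zero-point-corrected energy, and eight times out of ten that misses by 0.4 kcal/mol or less; the lower member stays the lower in 193 of 198 pairs that can be ranked; single reaction energies are shifted at least twice as much, 1.1 kcal/mol against 0.2 kcal/mol in the median; the 0.4 kcal/mol reflects how the differences scatter, not how accurate the harmonic treatment is.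

This pair: a change of 0.1 kcal/mol in the difference, within the 0.4 kcal/mol that covers eight pairs in ten; in electronic energy as in the zero-point-corrected energy, the lower reaction energy belongs to the methoxymethyl member.

How often such an estimate holds was counted on some computed cases of the class; for further cases it may hold less often.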